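What does the step `C[SiH:9](C)[CH2:4][C:1](c1c(F)c(F)c(F)c(F)c1F)=[O:3]>>C[SiH:9](C)[O:3][C:1](c1c(F)c(F)c(F)c(F)c1F)=[CH2:4]` make and break between its labelled atoms, and what does the calculation say of this step and of a further step of its class?

On the left, silicon Si9 carries two methyl groups, one hydrogen and a bond to C4, a methylene carbon with two hydrogens; the neighbour of C4 is C1, the carbonyl carbon, which holds O3 by a double bond and bears a pentafluorophenyl ring. As drawn, from left to right, this step is a 1,3-shift of a silyl group from carbon to oxygen.

The reactant is an alpha-silyl ketone: Si9 and O3 stand at the two ends of a chain of four atoms, Si9, C4, C1 and O3. The product is a silyl enol ether, an isomer of the reactant, and both molecules are drawn neutral. The new bond on the product side is Si9-O3, which makes O3 the link between silicon and C1. The bond that is gone is Si9-C4, and silicon passes from C4 to O3. Between the remaining reacting atoms the drawing changes as well: C4-C1 rises to a double bond, and C1-O3 drops to a single bond. In the product, C4 is a terminal methylene end, bonded to C1 and to its two hydrogens, and C1 carries the oxygen and the pentafluorophenyl ring as the substituted end of the new alkene.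

All energies are electronic energies in the gas phase; reaction energies are differences between the reactant and the product, each at its lowest located minimum; one set of geometries, optimised at B3LYP-D3(BJ)/def2-SVP, serves both levels. The reaction energy of this step is -13.7 kcal/mol at M06-2X/def2-TZVP, -10.3 kcal/mol at ωB97M-V/def2-TZVP: a shift of +3.4 kcal/mol. Within the class, over 203 counted steps, the same change of level shifts the reaction energy by +2.9 kcal/mol in the median, by +2.5 kcal/mol to +3.4 kcal/mol in eight of ten; this step is among those counted and lies at the upper end of that span. Given a further step of the class, add 2.9 kcal/mol to the value at M06-2X/def2-TZVP, and the result estimates its reaction energy at ωB97M-V/def2-TZVP, usually to within 0.5 kcal/mol (how far the span above reaches from its median); the margin is on the shift between the two levels alone, not on how accurate either level is. Applied to this step, the rule turns -13.7 kcal/mol into -10.8 kcal/mol (plus 2.9 kcal/mol); at ωB97M-V/def2-TZVP the calculation gives -10.3 kcal/mol, a gap of 0.5 kcal/mol, inside the margin.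

How often such an estimate holds was counted on some computed cases of the class; for further cases it may hold less often.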